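A: All the forecaster could see was the drawing, `C/[C:2](=[CH:7]/[C:1](c1ccco1)=[O:9])[O:6][SiH3:5]>>C[C:2](/[CH:7]=[C:1](/c1ccco1)[O:9][SiH3:5])=[O:6]`, along with the level, the medium and the bonds that change. It could see no energy, no length and no bond order from the calculation.

B: What does the drawing itself tell us?

A: The step drawn here, read from left to right, is a 1,5-shift of a silyl group between the two oxygens of a silyl enol ether of a 1,3-dicarbonyl compound.

B: Which atoms take part?

A: Si5 starts on O6 and ends on O9. The O6-Si5 bond breaks and the O9-Si5 bond forms. O6 sits on C2, which also carries the methyl group. O9 sits on C1, which also carries the furan ring. C7 lies between C1 and C2 and bears one hydrogen. As drawn, C2-O6 rises to a double bond and C1-C7 rises to a double bond. O9-C1 drops to a single bond and C7-C2 drops to a single bond.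

B: What would someone make of the transition state from that alone?

A: The forecaster pictured a pentacoordinate silicon between O6 and O9. It reasoned that the exchange of oxygen partners on silicon was nearly symmetric, so the transition state should be central. Both bonds to silicon should be stretched beyond a normal silicon-oxygen single bond but stop short of dissociation.

B: Would it tell the two bonds apart?

A: Slightly. The forecaster reasoned that silicon was leaving a more electron-rich oxygen on the methyl side for a furyl-conjugated oxygen. It expected the forming O9-Si5 bond to be marginally longer than the breaking O6-Si5 bond.

B: And the height of the barrier?

A: The forecaster argued that silicon expands its coordination readily. It reasoned that the new bond would form while the old one was still largely intact. It thought that the cyclic constraint and some loss of conjugation would add to the intrinsic cost.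

B: Now the calculation. What are the distances at the two ends?

A: The computed path has an O6-Si5 distance of 1.73 Å at the reactant end of the path and an O9-Si5 distance of 1.73 Å at the product end of the path.

B: And at the saddle point, on the forming side?

A: The optimised structure has an O9-Si5 distance of 1.90 Å at the transition state. The forecast of 1.98 Å for O9-Si5 is 0.08 Å longer than the calculated value and counts as a hit.

B: The breaking side?

A: There the structure has an O6-Si5 distance of 1.89 Å. The forecast of 1.95 Å for O6-Si5 is 0.06 Å longer than the calculated value and counts as a hit. O9-Si5 at the transition state, 1.90 Å, and O6-Si5, 1.89 Å, are about the same.

B: How far have the bonds come at that point?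

A: Charges are IAO charges and bond orders are Wiberg bond orders in the IAO basis, at B3LYP-D3(BJ)/def2-SVP. Around silicon the saddle point has O9-Si5 with a bond order of 0.47 at the transition state and O6-Si5 with a bond order of 0.48. The carbon chain carries C1-C7 with a bond order of 1.32 and C7-C2 with a bond order of 1.37. The two carbon-oxygen links carry C2-O6 with a bond order of 1.37 and O9-C1 with a bond order of 1.34.

B: What about progress along each bond that silicon makes or leaves?

A: O9-Si5 has made 59% of its change in bond order, and O6-Si5 has made 41% of its change in bond order. The two forming and breaking bonds have made 50% of their change in bond order on average. The blind forecast that the transition state would be central holds: this is a central transition state.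

B: What do the charges do over the same stretch of path?

A: Silicon has 0.87 e on Si5 at the reactant end of the path, then 0.85 e on Si5 at the transition state. The oxygen that silicon leaves has -0.53 e on O6 at the reactant end of the path, then -0.48 e on O6 at the transition state. The oxygen that receives it has -0.46 e on O9 at the reactant end of the path, then -0.49 e on O9 at the transition state.

B: That leaves the energies. How do the two ends compare, and how high is the climb?

A: Energies are given in free energy (low modes after Grimme, 1 M) at ωB97M-V/def2-TZVP//B3LYP-D3(BJ)/def2-SVP in the gas phase and a barrier is counted from the minimum at the reactant end of the path, unless something else is named. Between the two ends the step has a reaction energy that comes to -0.5 kcal/mol in free energy (low modes after Grimme, 1 M) between the minima at the two ends of the path at ωB97M-V/def2-TZVP//B3LYP-D3(BJ)/def2-SVP in the gas phase. For the climb, the calculation finds a barrier that comes to 3.9 kcal/mol in free energy (low modes after Grimme, 1 M) above the minimum at the reactant end of the path at ωB97M-V/def2-TZVP//B3LYP-D3(BJ)/def2-SVP in the gas phase. The blind forecast of 15.0 kcal/mol for the barrier in free energy (low modes after Grimme, 1 M) above the minimum at the reactant end of the path at ωB97M-V/def2-TZVP//B3LYP-D3(BJ)/def2-SVP in the gas phase lies 11.1 kcal/mol over the calculated value.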